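What does "the barrier" of this step mean, and how high is it in each kind of energy that the calculation provides?

The structures as drawn are `Clc1cc[n:8]cc1.CO[CH2:9][Br:7]>>CO[CH2:9][n+:8]1ccc(Cl)cc1.[Br-:7]`. N8 is the nitrogen of a six-membered ring that bears chlorine at the position across from it. C9 is a methylene carbon that carries Br7 and the oxygen of a methoxy group. N8-C9 forms and C9-Br7 breaks, so the product side holds a ring with a formal positive charge on N8 and a separate bromide anion.

As drawn, from left to right, this step is a Menshutkin-type alkylation of an azine or azole at nitrogen by an alkyl halide.

From the structures one would expect the oxygen on C9 to stabilise partial positive charge at that carbon in the transition state. The forecaster reasoned that bromide would be an excellent leaving group. It reasoned that these two effects would make the partner far more reactive than a simple alkyl bromide. The forecaster reasoned that the chlorine would withdraw electron density from N8 and raise the barrier somewhat. For the reaction energy, the forecaster argued that exchanging the carbon-bromine bond for a stronger carbon-nitrogen bond would favour the products. It expected the polar medium to support the ions and the chloro group to temper the gain.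

For all that comes next, here the level is ωB97M-V/def2-TZVP//B3LYP-D3(BJ)/ma-def2-SVP (with p functions on hydrogen) in a conductor-like polarizable continuum model of acetonitrile, energies are told in electronic energy and a barrier is measured from the separated molecules, save where something else is named; the geometries were optimised in that medium too. How high is the saddle point when only the bare electronic energy counts? The calculation arrives at a 5.6 kcal/mol barrier at ωB97M-V/def2-TZVP//B3LYP-D3(BJ)/ma-def2-SVP (with p functions on hydrogen) in a conductor-like polarizable continuum model of acetonitrile, in electronic energy, above the separated molecules. The blind forecast of 12.0 kcal/mol for the barrier in electronic energy above the separated molecules at ωB97M-V/def2-TZVP//B3LYP-D3(BJ)/ma-def2-SVP (with p functions on hydrogen) in a conductor-like polarizable continuum model of acetonitrile turned out 6.4 kcal/mol too high.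

What does the zero-point term do to that figure? The next value is a 5.8 kcal/mol barrier at ωB97M-V/def2-TZVP//B3LYP-D3(BJ)/ma-def2-SVP (with p functions on hydrogen) in a conductor-like polarizable continuum model of acetonitrile, in electronic energy with zero-point energy, above the separated molecules. At B3LYP-D3(BJ)/ma-def2-SVP (with p functions on hydrogen) in a conductor-like polarizable continuum model of acetonitrile, electronic energy with zero-point energy in place of electronic energy moves the barrier, counted from the separated molecules, by 0.2 kcal/mol: the two values count as about the same.

The enthalpy of activation is the difference in enthalpy between the saddle point and the separated molecules: electronic energy plus zero-point energy, thermal energy and the pressure-volume term. For this step that quantity comes to a 6.3 kcal/mol barrier at ωB97M-V/def2-TZVP//B3LYP-D3(BJ)/ma-def2-SVP (with p functions on hydrogen) in a conductor-like polarizable continuum model of acetonitrile, in enthalpy, above the separated molecules. At B3LYP-D3(BJ)/ma-def2-SVP (with p functions on hydrogen) in a conductor-like polarizable continuum model of acetonitrile, enthalpy in place of electronic energy moves the barrier, counted from the separated molecules, by 0.7 kcal/mol: the two values count as about the same.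

What is the barrier once free energy is asked for? Here the step has a 15.3 kcal/mol barrier at ωB97M-V/def2-TZVP//B3LYP-D3(BJ)/ma-def2-SVP (with p functions on hydrogen) in a conductor-like polarizable continuum model of acetonitrile, in free energy (harmonic, 1 atm), above the separated molecules. At B3LYP-D3(BJ)/ma-def2-SVP (with p functions on hydrogen) in a conductor-like polarizable continuum model of acetonitrile, free energy (harmonic, 1 atm) in place of electronic energy raises the barrier, counted from the separated molecules, by 9.7 kcal/mol.

The treatment of the low modes comes next, and it gives a 17.3 kcal/mol barrier at ωB97M-V/def2-TZVP//B3LYP-D3(BJ)/ma-def2-SVP (with p functions on hydrogen) in a conductor-like polarizable continuum model of acetonitrile, in free energy (low modes after Grimme, 1 atm), above the separated molecules. A change of standard state leads to a 13.4 kcal/mol barrier at ωB97M-V/def2-TZVP//B3LYP-D3(BJ)/ma-def2-SVP (with p functions on hydrogen) in a conductor-like polarizable continuum model of acetonitrile, in free energy (harmonic, 1 M), above the separated molecules and, with the low modes after Grimme, to a 15.4 kcal/mol barrier at ωB97M-V/def2-TZVP//B3LYP-D3(BJ)/ma-def2-SVP (with p functions on hydrogen) in a conductor-like polarizable continuum model of acetonitrile, in free energy (low modes after Grimme, 1 M), above the separated molecules.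

Where does the step lead? The path ends with a reaction energy of -20.7 kcal/mol at B3LYP-D3(BJ)/ma-def2-SVP (with p functions on hydrogen) in a conductor-like polarizable continuum model of acetonitrile, in electronic energy, between the minima at the two ends of the path. The final energies give a reaction energy of -18.3 kcal/mol at ωB97M-V/def2-TZVP//B3LYP-D3(BJ)/ma-def2-SVP (with p functions on hydrogen) in a conductor-like polarizable continuum model of acetonitrile, in electronic energy, between the minima at the two ends of the path. The step also has a reaction energy of -14.4 kcal/mol at ωB97M-V/def2-TZVP//B3LYP-D3(BJ)/ma-def2-SVP (with p functions on hydrogen) in a conductor-like polarizable continuum model of acetonitrile, in electronic energy, between the separate, relaxed molecules of the two sides. As for the energy of the whole step, the blind forecast of -8.0 kcal/mol for the reaction energy in electronic energy between the separate, relaxed molecules of the two sides at ωB97M-V/def2-TZVP//B3LYP-D3(BJ)/ma-def2-SVP (with p functions on hydrogen) in a conductor-like polarizable continuum model of acetonitrile turned out 6.4 kcal/mol too high.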